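`C[N:6]=[N+:8]=[N-:5].C[C:4](C=O)=[CH2:1]>>C[N:6]1[N:8]=[N:5][C@:4](C)(C=O)[CH2:1]1` and `COC[N:6]=[N+:8]=[N-:5].C[C:4](C=O)=[CH2:1]>>COC[N:6]1[N:8]=[N:5][C@:4](C)(C=O)[CH2:1]1`

The two reactions shown share their class: either one, taken from left to right as drawn, is a 1,3-dipolar cycloaddition of an azide to an alkene.

Same in the methyl member and the methoxymethyl member: the left-hand side pairs an azide, the chain N6-N8-N5, with one alkene, whose C1 is a methylene end and whose C4 carries a methyl group and an aldehyde group. The right-hand side of each is a single molecule, with a five-membered ring of N6, N8, N5, C4 and C1. Two bonds are new on the right: N6-C1 and N5-C4. Gone are two double bonds: C1-C4 drops to a single bond, and N6-N8 drops to a single bond. The formal charges on N8 and N5 are gone as well.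

The one group that is changed sits on N6: a methyl group in the methyl member, a methoxymethyl group in the methoxymethyl member. On the left-hand side it is bonded directly to N6, the end of the azide chain. On the right-hand side it is on N6 again, now a ring nitrogen. On both sides, then, the group stands on an atom whose bonds change. In the methoxymethyl member, the carbon on N6 also bears the methoxy oxygen, two bonds from N6.

The four reaction energies are electronic energies, computed for the gas phase; reaction energies are ranked with their signs, the more negative being the lower, and not ranked at 1.0 kcal/mol or less apart; one definition serves both members: right-hand side less left-hand side, taken between the separate, relaxed molecules of the two sides; at neither level is a structure relaxed again: reactants and products stand as optimised at B3LYP-D3(BJ)/def2-SVP.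

At B3LYP/def2-SVP the reaction energy of the methyl member is -18.8 kcal/mol and that of the methoxymethyl member -17.6 kcal/mol; the difference comes to 1.2 kcal/mol, and the lower value belongs to the methyl member.

The methyl member's reaction energy at B3LYP-D3(BJ)/def2-SVP amounts to -24.6 kcal/mol, the methoxymethyl member's to -24.5 kcal/mol; neither is named as the lower, since 0.1 kcal/mol is too close to call.

Subtracting the methyl member's reaction energy from the methoxymethyl member's gives the energy of a formal exchange: the methoxymethyl member's reaction forwards, the methyl member's backwards.

On going from B3LYP/def2-SVP to B3LYP-D3(BJ)/def2-SVP the reaction energy of the methyl member shifts by -5.8 kcal/mol, the one of the methoxymethyl member by -6.9 kcal/mol: the difference goes from +1.2 kcal/mol to +0.1 kcal/mol, a change of 1.1 kcal/mol.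

For 837 counted pairs from 758 reactions of the class, 0.6 kcal/mol is the median size of a difference's change, 7.1 kcal/mol that of a reaction energy's shift; in eight pairs out of ten the change is 1.2 kcal/mol or less; a lower member is named at B3LYP/def2-SVP in 578 pairs; at B3LYP-D3(BJ)/def2-SVP that member stays lower in 501, gives way in none, and the call is too close in 77; this pair was itself counted for the class.

For a pair of the class that was not counted, no correction is applied: the difference at B3LYP/def2-SVP is taken over at B3LYP-D3(BJ)/def2-SVP, and eight times out of ten that misses by 1.2 kcal/mol or less; the lower member stays the lower in 501 of 578 pairs that can be ranked; one reaction energy alone shifts by 7.1 kcal/mol in the median, at least double the 0.6 kcal/mol of a difference; the 1.2 kcal/mol reflects how the differences scatter, not how accurate either level is.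

Held against that rule, this pair's difference changes by 1.1 kcal/mol, within the rule's 1.2 kcal/mol; the methyl member lies lower at B3LYP/def2-SVP, while at B3LYP-D3(BJ)/def2-SVP no lower member can be named.

How often such an estimate holds was counted on some computed cases of the class; for further cases it may hold less often.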